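In `C[O:4][C@@:2](C)(N)[CH2:1][NH2:8]>>C[O:4][CH2:1][C:2](C)(N)[NH2:8]`, C2-N8 and C1-O4 have to be made and C2-O4 and C1-N8 have to be broken: what does this step do to its atoms, how far and which way is its barrier corrected, and what margin does a further step of its kind need? A carbon-nitrogen bond forms, a carbon-oxygen bond forms, a carbon-nitrogen bond breaks and a carbon-oxygen bond breaks: this pattern the step shares with the other members of its class, steps that start from one molecule, all from two public data sets, all recomputed at one level. Of a structure only the changing bonds, and which of them have an atom in common, decide on membership; 9 non-hydrogen atoms is the largest member's size. The reactant is one neutral open-chain molecule with no ring as drawn. Its C2 is a stereocentre with four different neighbours: the oxygen O4 of a methoxy group, a methyl group, an amino group and the methylene carbon C1. C1 carries two hydrogens and the amino nitrogen N8. The step is an exchange of partners: O4 passes from C2 to C1, and N8 passes from C1 to C2. At the saddle point the reacting atoms form a ring of four atoms, in which C1 and C2 each stand between O4 and N8. The product has a methoxy group on the methylene carbon C1, and C2 bears a methyl group and two amino groups, one of them N8. With two identical groups on it, C2 is no stereocentre in the product, which is an open chain as drawn as well. The two barriers are taken from the minimum at the reactant end of the path; one level serves throughout, B3LYP-D3(BJ)/def2-SVP, for geometries and harmonic frequencies too; free energies are for an ideal gas at 1 atm, 298.15 K; in this class one molecule passes through the saddle point. The Gibbs free energy of activation is the electronic barrier plus the changes in zero-point energy and thermal enthalpy, plus the entropy term, which is minus the temperature times the change in entropy. The electronic barrier of this step, 78.0 kcal/mol, becomes 73.5 kcal/mol in free energy: the correction amounts to -4.5 kcal/mol. One molecule keeps its translation and nearly all its rotation: the entropy term alone comes to -0.4 kcal/mol. -4.1 kcal/mol is the median correction over 104 of the class's steps, and -5.5 kcal/mol to -2.4 kcal/mol holds four in five of them; the step told here lies inside that range. A margin of 1.7 kcal/mol around the electronic barrier less 4.1 kcal/mol took in at least four in five of these steps: keep it for a further step. The rule's answer for this step is 73.9 kcal/mol, the calculated barrier 73.5 kcal/mol; they part by 0.4 kcal/mol: inside the margin.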